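A: Two bonds have to change in `COc1ccccc1[S@@:8](=O)[O:2][CH2:4][CH:1]=[CH2:5]>>COc1ccccc1[S@:8](=O)([CH2:5][CH:1]=[CH2:4])=[O:2]`: C5-S8 forms and C4-O2 breaks.

B: What else changes in the drawing?

A: C5-C1 drops to a single bond, C1-C4 rises to a double bond, and O2-S8 rises to a double bond. As drawn, from left to right, this step is a [2,3] rearrangement of an allyl sulfinate to an allyl sulfone.

B: Which groups sit on or next to the reacting atoms?

A: S8 carries a second oxygen and an aryl ring, with a methoxy group on the ring carbon next to the one bonded to sulfur. C4 and C5 are the two methylene ends of the chain, and C1 stands between them.

B: So one end of the chain leaves oxygen and the other end meets sulfur. Does anything lie between the two events, or do they belong to one passage? And how stretched is the saddle point?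

A: C4, C1, C5, S8 and O2 form a ring of five atoms at the transition state. The optimised structure, with a single imaginary frequency of 339i cm-1, has 2.49 Å for C5-S8 and 2.05 Å for C4-O2 at the transition state. Reference lengths are C4-O2 measuring 1.43 Å at the reactant end of the path and C5-S8 measuring 1.84 Å at the product end of the path.

B: How far has each bond come?

A: Here the bond orders are of Wiberg's kind, in the IAO basis and the charges are IAO charges, at B3LYP-D3(BJ)/def2-SVP. C5-S8 has made 33% of its change in bond order at the transition state, and C4-O2 has made 61% of its change in bond order.

B: And the sequence along the path?

A: Along the path the bonds change in one stage, and along the path C5-S8 lags behind C4-O2.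

B: Where does the saddle point lie between reactant and product?

A: The two forming and breaking bonds have made 47% of their change in bond order on average at the transition state, and the transition state is central.

B: What do the carbons of the chain look like there?

A: The saddle point has C1-C4 with a bond order of 1.43 at the transition state and C5-C1 with a bond order of 1.50.

B: Where does the charge go as the carbon-oxygen bond opens?

A: For the oxygen, the calculation assigns O2 with a charge of -0.56 e at the reactant end of the path and O2 with a charge of -0.73 e at the transition state. For sulfur, the values are S8 with a charge of 1.24 e at the reactant end of the path and S8 with a charge of 1.46 e at the transition state.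

B: Now the height of the climb. How does it vary with the functional and the basis set?

A: The setting, unless another is named: electronic energy, M06-2X/def2-TZVP//B3LYP-D3(BJ)/def2-SVP, the gas phase; a barrier is measured from the minimum at the reactant end of the path. On the geometries optimised at B3LYP-D3(BJ)/def2-SVP, the saddle point's and those of the minima on both sides, the barrier in electronic energy above the minimum at the reactant end of the path in the gas phase comes to 34.4 kcal/mol at B3LYP-D3(BJ)/def2-SVP, 28.2 kcal/mol at B3LYP-D3(BJ)/def2-TZVP, 29.8 kcal/mol at PBE0-D3(BJ)/def2-TZVP, 38.4 kcal/mol at ωB97X-D/6-311+G(d,p) and 36.3 kcal/mol at M06-2X/def2-TZVP.

B: What does a continuum for the medium do to that climb?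

A: Going from the gas phase to a conductor-like polarizable continuum model of acetonitrile at B3LYP-D3(BJ)/def2-SVP, in electronic energy, lowers the barrier, counted from the reactant at its lowest located minimum, by 2.5 kcal/mol. For the other solvent, going from the gas phase to a conductor-like polarizable continuum model of toluene at B3LYP-D3(BJ)/def2-SVP, in electronic energy, lowers the barrier, counted from the reactant at its lowest located minimum, by 1.4 kcal/mol.

B: Where does the step end?

A: The sulfone lies at the far end of the path, with a reaction energy of -6.8 kcal/mol between the minima at the two ends of the path, in electronic energy at M06-2X/def2-TZVP//B3LYP-D3(BJ)/def2-SVP in the gas phase.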